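How far does the barrier of this step depend on the level of theory?

Let us start with the drawing: `C=C/[CH:3]=[N+:9](/C)[O-:8].C/[CH:6]=[CH:1]/CO>>C=C[C@H:3]1[N:9](C)[O:8][C@H:6](C)[C@H:1]1CO`. On the left, C3 carries a vinyl group and is doubly bonded to N9. N9 carries a methyl group and O8, and the formal charges sit there: plus on N9, minus on O8. The other molecule has a double bond between C1 and C6. C6 carries a methyl group and C1 a hydroxymethyl group. On the right, C3-C1 is a new bond and O8-C6 is a new bond, so two bonds form. C3-N9 drops to a single bond, and C1-C6 drops to a single bond. The atoms C3, N9, O8, C6 and C1 make up a five-membered ring, with the vinyl group still on C3 and the hydroxymethyl group still on C1. The step drawn here, read from left to right, is a 1,3-dipolar cycloaddition of a nitrone to an alkene.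

Between the two sides lies a saddle point. There the reacting atoms form a ring of five atoms, and its shape is endo, with the methyl group on C6 as the reference group. The saddle point and the minima on both sides were optimised at B3LYP-D3(BJ)/def2-SVP. Every other level in this answer is a single point on those geometries.

How high is that saddle point at each level, and which way does each level shift it? The level is B3LYP-D3(BJ)/def2-SVP in the gas phase, the energies are given in electronic energy and a barrier is counted from the separated molecules, unless something else is named.

Take the shifts one at a time. Start with PBE0-D3(BJ)/def2-SVP: what does it do to the barrier? In electronic energy in the gas phase, the change from B3LYP-D3(BJ)/def2-SVP to PBE0-D3(BJ)/def2-SVP//B3LYP-D3(BJ)/def2-SVP moves the barrier, counted from the separated molecules, by 0.8 kcal/mol: the two values count as about the same. Keep that functional and change the basis set: what then? In electronic energy in the gas phase, the change from B3LYP-D3(BJ)/def2-SVP to PBE0-D3(BJ)/def2-TZVP//B3LYP-D3(BJ)/def2-SVP raises the barrier, counted from the separated molecules, by 3.3 kcal/mol. Now return to the first basis set and change the functional: what happens? In electronic energy in the gas phase, the change from B3LYP-D3(BJ)/def2-SVP to ωB97X-D/def2-SVP//B3LYP-D3(BJ)/def2-SVP raises the barrier, counted from the separated molecules, by 1.8 kcal/mol. And what of the last level, which differs in both functional and basis set? In electronic energy in the gas phase, the change from B3LYP-D3(BJ)/def2-SVP to M06-2X/def2-TZVP//B3LYP-D3(BJ)/def2-SVP raises the barrier, counted from the separated molecules, by 5.2 kcal/mol.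

Now for the barriers themselves, in the same order. The calculation gives the step a 13.4 kcal/mol barrier above the separated molecules, in electronic energy at B3LYP-D3(BJ)/def2-SVP in the gas phase. The first single point yields a 12.6 kcal/mol barrier above the separated molecules, in electronic energy at PBE0-D3(BJ)/def2-SVP//B3LYP-D3(BJ)/def2-SVP in the gas phase. The second single point yields a 16.7 kcal/mol barrier above the separated molecules, in electronic energy at PBE0-D3(BJ)/def2-TZVP//B3LYP-D3(BJ)/def2-SVP in the gas phase. The third single point yields a 15.2 kcal/mol barrier above the separated molecules, in electronic energy at ωB97X-D/def2-SVP//B3LYP-D3(BJ)/def2-SVP in the gas phase. The fourth single point yields an 18.6 kcal/mol barrier above the separated molecules, in electronic energy at M06-2X/def2-TZVP//B3LYP-D3(BJ)/def2-SVP in the gas phase.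

What remains is the energy between the two ends of the step, again level by level. The optimisation level has a reaction energy that comes to -28.8 kcal/mol between the separate, relaxed molecules of the two sides, in electronic energy at B3LYP-D3(BJ)/def2-SVP in the gas phase. The first single point yields a reaction energy that comes to -35.9 kcal/mol between the separate, relaxed molecules of the two sides, in electronic energy at PBE0-D3(BJ)/def2-SVP//B3LYP-D3(BJ)/def2-SVP in the gas phase. The second single point yields a reaction energy that comes to -29.7 kcal/mol between the separate, relaxed molecules of the two sides, in electronic energy at PBE0-D3(BJ)/def2-TZVP//B3LYP-D3(BJ)/def2-SVP in the gas phase. The third single point yields a reaction energy that comes to -36.6 kcal/mol between the separate, relaxed molecules of the two sides, in electronic energy at ωB97X-D/def2-SVP//B3LYP-D3(BJ)/def2-SVP in the gas phase. The fourth single point yields a reaction energy that comes to -31.6 kcal/mol between the separate, relaxed molecules of the two sides, in electronic energy at M06-2X/def2-TZVP//B3LYP-D3(BJ)/def2-SVP in the gas phase.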